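`FC(F)(F)[C:2]#[N+:4][S-:8].C1C[C:9](=[O:1])C1>>FC(F)(F)[C:2]1=[N:4][S:8][C:9]2(CCC2)[O:1]1`

`[CH:2]#[N+:4][S-:8].C1C[C:9](=[O:1])C1>>C1C[C:9]2(C1)[S:8][N:4]=[CH:2][O:1]2`

One class holds both reactions shown: taken from left to right as drawn, either one is a 1,3-dipolar cycloaddition of a nitrile sulfide to a carbonyl group.

The single change between the two structures is the group on C2: the trifluoromethyl member carries a trifluoromethyl group there, the hydrogen member a hydrogen. On the left-hand side of each reaction stand two molecules. One is the nitrile sulfide, a chain of C2, N4 and S8 with a triple bond C2-N4, a formal plus charge on N4 and a formal minus charge on S8. The other is cyclobutanone, a four-membered carbon ring with a carbonyl group. Its carbonyl carbon is C9 and its oxygen is O1. On the right-hand side stands one molecule with no formal charges. It has a new five-membered ring that shares one carbon with the four-membered ring. The new ring runs C2, N4, S8, C9, O1 and back to C2. The right-hand side has two bonds that the left-hand side lacks: C2-O1 and S8-C9. C2-N4 is a double bond there, and O1-C9 drops to a single bond. No pair of atoms bonded on the left is parted on the right. On the left-hand side the changed group sits directly on C2, one of the atoms whose bonds change. On the right-hand side it sits on that same C2, now a ring atom between O1 and N4.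

Either member's reaction energy is a difference between the separate, relaxed molecules of the two sides: right-hand side less left-hand side; structures are not part of the comparison: reactants and products are those optimised at B3LYP-D3(BJ)/def2-SVP for both levels; a difference of 1.0 kcal/mol or less is too close to call; above that, the lower reaction energy is the more negative or less positive one; the reaction energies compared are electronic ones, for the gas phase.

At M06-2X/def2-TZVP the trifluoromethyl member shows a reaction energy of -42.3 kcal/mol, the hydrogen member one of -36.4 kcal/mol, so that the trifluoromethyl member lies 5.9 kcal/mol lower.

Taken at ωB97M-V/def2-TZVP, the reaction energy is -45.4 kcal/mol in the trifluoromethyl member's case and -39.4 kcal/mol in the hydrogen member's; the two differ by 6.0 kcal/mol, with the trifluoromethyl member the lower.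

The difference, the hydrogen member's reaction energy less the trifluoromethyl member's, is what a formal exchange would cost or give: the hydrogen member's reaction forwards together with the trifluoromethyl member's backwards.

The shifts from M06-2X/def2-TZVP to ωB97M-V/def2-TZVP are -3.1 kcal/mol (the trifluoromethyl member) and -3.0 kcal/mol (the hydrogen member); that takes the difference from +5.9 kcal/mol to +6.0 kcal/mol: a change of 0.1 kcal/mol.

From 36 reactions of this class 38 pairs were formed and counted: a reaction energy shifts by 4.0 kcal/mol in the median, a difference by 0.7 kcal/mol (sizes only); eight in ten differences change by 1.0 kcal/mol at most; for the 34 pairs that can be ranked at M06-2X/def2-TZVP, the ranking at ωB97M-V/def2-TZVP is the same in 30, reversed in none and too close to call in 4; the pairs counted for the class include this pair.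

In the case of one more pair from this class, no correction is applied: the difference at M06-2X/def2-TZVP is taken over at ωB97M-V/def2-TZVP, and eight times out of ten that misses by 1.0 kcal/mol or less; of the 34 ranked pairs the ranking survives in 30; one reaction energy alone shifts by 4.0 kcal/mol in the median, at least double the 0.7 kcal/mol of a difference; whether either level is right in itself, these counts do not say.

Carried over unchanged, this pair's difference would be off by 0.1 kcal/mol, within the 1.0 kcal/mol allowed; at M06-2X/def2-TZVP as at ωB97M-V/def2-TZVP, the lower reaction energy belongs to the trifluoromethyl member.

How often such an estimate holds was counted on some computed cases of the class; for further cases it may hold less often.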